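In `[H]/[N:1]=[CH:4]\C.C[C:9](N)=[O:2]>>C[C@@:9]1(N)[O:2][C@@H:4](C)[NH:1]1`, C4 carries a methyl group and a hydrogen, N1 carries a hydrogen, and C9 carries a methyl group and an amino group. A carbon-nitrogen bond forms, a carbon-oxygen bond forms, a carbon-nitrogen double bond becomes a single bond and a carbon-oxygen double bond becomes a single bond: this step and the other members of its class, steps that start from two molecules, taken from a public data set and computed anew, share this pattern of bonds. In the steps of one class the same bonds change and the same ones share an atom; the members have at most 9 non-hydrogen atoms.

What are the two molecules? One is an imine, in which N1 and C4 share a double bond. The other is an amide, in which C9 shares a double bond with O2 and also bonds to the nitrogen of the amino group.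

Which atoms of the two molecules join? N1 of the imine bonds to C9 of the amide, so C9-N1 forms. O2 of the amide bonds to C4 of the imine, so O2-C4 forms. Each of the original double bonds gives way: C9-O2 drops to a single bond, and C4-N1 drops to a single bond.

What stands at the saddle point? There the reacting atoms C9, O2, C4 and N1 form a ring of four atoms.

What is new in the product? The two new bonds close a ring. C9 now bears O2, N1, a methyl group and an amino group; C4 bears O2, N1, a methyl group and a hydrogen. O2 links C9 to C4, and N1, with its hydrogen, links them as well. C9 and C4 are both drawn as stereocentres.

B3LYP-D3(BJ)/def2-SVP, gas phase, for energies, geometries and harmonic frequencies alike; in this class two molecules meet at the saddle point, and both barriers count from the separated molecules. Vibrations keep half a quantum each even at absolute zero: the zero-point energy; its change on the way to the saddle point goes into the barrier. With zero-point energy the barrier of this step reads 48.0 kcal/mol, in electronic energy 46.4 kcal/mol: they differ by the correction, +1.6 kcal/mol. Among 46 steps of this class the correction runs from +0.9 kcal/mol to +2.3 kcal/mol in four cases of five, with +1.6 kcal/mol as its median; the step told here lies inside that range. With 1.6 kcal/mol added, the electronic barrier met the barrier with zero-point energy within 0.7 kcal/mol in at least four of five counted steps; the same serves for a further step of the class. Here: 46.4 kcal/mol plus 1.6 kcal/mol makes 48.0 kcal/mol, against 48.0 kcal/mol computed: 0.0 kcal/mol apart, inside the margin.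

How often such an estimate holds was counted on some computed cases of the class; for further cases it may hold less often.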